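Take a careful look at this drawing, and start by asking what sits on each atom of the ring: `O=[C:3]1[CH2:8][C@:6](c2ccccc2)(C2CC2)[O:1]1>>O=[C:3]=[O:1].c1ccc([C:6](C2CC2)=[CH2:8])cc1`. The left-hand molecule contains a four-membered ring made of three carbons and one oxygen. Walk round it with me. C3 is the carbonyl carbon: it carries a doubly bonded oxygen outside the ring and sits between O1 and C8. C8 is a methylene and carries two hydrogens and no other group. C6 carries two groups, a phenyl ring and a cyclopropyl ring, and it is bonded to C8 and to O1 as well. As drawn, C6 is a stereocentre. On the right you find two molecules: carbon dioxide, and an alkene with the phenyl and cyclopropyl groups on C6 and a methylene end at C8. The stereocentre is gone there.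

The step drawn here, read from left to right, is a loss of carbon dioxide from a beta-lactone ([2+2] cycloreversion to an alkene).

What must change? Count the bonds with me. C8-C3 breaks. C6-O1 breaks. C8-C6 rises to a double bond, and O1-C3 rises to a double bond. The two bonds that break share no atom. So the ring comes apart into two fragments, each keeping two ring atoms: C3 with O1, and C8 with C6.

That leaves three things open. How high is the pass between the two sides? Where along the path does the transition state lie? And do the two bonds break together, or one after the other?

You need two conventions for our walk. Throughout, energies are given in electronic energy at B3LYP-D3(BJ)/def2-SVP in the gas phase, unless something else is named, and a barrier is counted from the minimum at the reactant end of the path. As for the bonds, by bond order is meant the Wiberg bond order in the IAO basis, by charge the IAO charge.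

Now walk with me from the reactant end of the path, and keep your eye on the two ring bonds that break. What do C8-C3 and C6-O1 look like on the way up? 25% into the stretch of the path in which the bonds change, the electronic energy at B3LYP-D3(BJ)/def2-SVP in the gas phase stands at 19.4 kcal/mol above the minimum at the reactant end of the path; C8-C3 is 1.53 Å long (bond order 0.91), C6-O1 is 1.94 Å long (0.56).

Now to the pass itself. How high is it? The climb comes out as a barrier in electronic energy above the minimum at the reactant end of the path at B3LYP-D3(BJ)/def2-SVP in the gas phase that comes to 28.3 kcal/mol. Next to that stands a barrier in electronic energy above the minimum at the reactant end of the path at ωB97M-V/def2-TZVP//B3LYP-D3(BJ)/def2-SVP in the gas phase that comes to 34.2 kcal/mol.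

Where does that summit stand along the path? The transition state comes at 55% of the stretch of the path in which the bonds change. Judged by how far the bond changes have come, the transition state is central.

Now the question of order. Look at the two breaking bonds again: do they go together, or does one wait for the other? Along the path the bonds change in one stage. Along the path C8-C3 lags behind C6-O1. Take the bonds one by one. C6-O1 reaches half of its change at 35% of the stretch of the path in which the bonds change. C8-C3 reaches half of its change at 66% of that stretch. And what do you see at the summit itself? C6-O1 is further along than C8-C3 at the transition state.

Now pass the saddle point. Look at the same two ring bonds once more, C8-C3 and C6-O1, and at the energy beside them. 96% into the stretch of the path in which the bonds change, the electronic energy at B3LYP-D3(BJ)/def2-SVP in the gas phase stands at 6.0 kcal/mol above the minimum at the reactant end of the path; C8-C3 is 2.23 Å long (bond order 0.11), C6-O1 is 2.53 Å long (0.01). The point at 96% of that stretch is not the path's end: its energy stands 19.0 kcal/mol above the minimum at the product end of the path. The calculation gives a reaction energy in electronic energy between the minima at the two ends of the path at B3LYP-D3(BJ)/def2-SVP in the gas phase that comes to -13.0 kcal/mol.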